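`C[C:5]#[N+:3][S-:1].C[C:4](C)=[CH:8]c1ncco1>>C[C:5]1=[N:3][S:1][C@H:8](c2ncco2)[C:4]1(C)C`

`C[C:5]#[N+:3][S-:1].C[C:4](C)=[CH:8]C=O>>C[C:5]1=[N:3][S:1][C@H:8](C=O)[C:4]1(C)C`

The two reactions shown share their class: either one, taken from left to right as drawn, is a 1,3-dipolar cycloaddition of a nitrile sulfide to an alkene.

One group separates the two drawings: the oxazol-2-yl member carries an oxazol-2-yl ring where the formyl member carries a formyl group. The oxazol-2-yl ring is attached through the carbon between its oxygen and its nitrogen, the formyl group through its carbonyl carbon. On the left-hand side of each reaction stand two molecules. One is the same nitrile sulfide in both, with the chain C5, N3, S1, a positive charge on N3 and a negative charge on S1. The other is an alkene with C4 double-bonded to C8 and two methyl groups on C4. The right-hand side is one molecule holding a five-membered ring. Its ring atoms run S1, N3, C5, C4, C8 and back to S1. The new bonds, the same in both members, are C5-C4 and S1-C8. No link between two atoms is gone outright. C4-C8 drops to a single bond, and C5-N3, triple on the left, is double on the right; the right-hand side carries no formal charges. The changed group sits directly on C8 on both sides, an atom whose bonds change: on the alkene carbon at the left, on the ring carbon bonded to S1 at the right.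

Either member's reaction energy is a difference between the separate, relaxed molecules of the two sides: right-hand side less left-hand side; the reaction energies compared are electronic ones, for the gas phase; reaction energies are ranked with their signs, the more negative being the lower, and not ranked at 1.0 kcal/mol or less apart; the four numbers rest on the structures optimised at B3LYP-D3(BJ)/def2-SVP. At B3LYP-D3(BJ)/def2-SVP the oxazol-2-yl member shows a reaction energy of -35.2 kcal/mol, the formyl member one of -36.3 kcal/mol; the formyl member's reaction energy is the lower of the two, by 1.1 kcal/mol. The reaction energies at ωB97M-V/def2-TZVP are -44.6 kcal/mol (the oxazol-2-yl member) and -46.4 kcal/mol (the formyl member); the difference comes to 1.8 kcal/mol, and the lower value belongs to the formyl member. Subtracting the oxazol-2-yl member's reaction energy from the formyl member's gives the energy of a formal exchange: the formyl member's reaction forwards, the oxazol-2-yl member's backwards. The shifts from B3LYP-D3(BJ)/def2-SVP to ωB97M-V/def2-TZVP are -9.4 kcal/mol (the oxazol-2-yl member) and -10.1 kcal/mol (the formyl member); with its sign, the difference is -1.1 kcal/mol before and -1.8 kcal/mol after the change, 0.7 kcal/mol apart. For this class the count runs over 1,143 pairs, which draw on 638 reactions: the median shift of a reaction energy is 7.4 kcal/mol in size, the median change of a difference 0.5 kcal/mol; eight in ten differences change by 1.1 kcal/mol or less; a lower member can be named at B3LYP-D3(BJ)/def2-SVP in 887 pairs: at ωB97M-V/def2-TZVP the same member is lower in 804, the other in none, and the call is too close in 83; this pair is one of the pairs counted for the class. Given a further pair from this class, take the difference as it stands at B3LYP-D3(BJ)/def2-SVP and use that value at ωB97M-V/def2-TZVP: eight pairs out of ten stay within 1.1 kcal/mol; the ranking is kept in 804 of 887 ranked pairs; single reaction energies are shifted at least twice as much, 7.4 kcal/mol against 0.5 kcal/mol in the median; agreement between the two settings is counted; the accuracy of either level is a separate matter. For this pair the rule is off by 0.7 kcal/mol, a miss within the 1.1 kcal/mol that covers eight pairs in ten; the formyl member stays the lower member, at B3LYP-D3(BJ)/def2-SVP and at ωB97M-V/def2-TZVP.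

How often such an estimate holds was counted on some computed cases of the class; for further cases it may hold less often.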